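The forecaster had before it the drawn structures and the bonds that change, and it had no number from the calculation. The reaction as drawn is `c1cc2c(cc1OC)cc(n2C)C[N:4](CC#CC)C.[CH3:6][Br:1]>>n1(C)c2c(cc1C[N+:4](CC#CC)(C)[CH3:6])cc(cc2)OC.[Br-:1]`. N4 is the nitrogen of the substrate and carries three carbon substituents: a methyl group, a butynyl arm and an indolylmethyl arm. C6 is the carbon of the bromomethane, bonded to Br1 and to three hydrogens. In the products N4 carries four carbon substituents and a formal positive charge, and Br1 stands alone as bromide. N4-C6 forms and C6-Br1 breaks. What happens here is a displacement of halide from an alkyl halide by a tertiary amine.

The forecaster reasoned that two neutral molecules would become an ion pair with nothing around them to steady the growing charges. The forecaster expected a strongly polar transition state, stabilised only by the attraction between the developing cationic centre and the departing bromide. The forecaster reasoned that this cost of separating charge would raise the barrier and would place the transition state late. The forecaster judged that the two unsaturated arms on N4 would lower its nucleophilicity a little, while the polarizable indole ring might help to stabilise the transition state. The forecaster reasoned that joining two molecules into one would add a free-energy cost on top of the electronic barrier. The forecaster expected C6-Br1 to be stretched beyond its normal length at the transition state, and N4-C6 should be advanced toward its length in the finished cation.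

OrbMol v2 (a neural network potential) provided energies and coordinates. Gas-phase free energy (298 K, 1 atm, low modes treated after Grimme) is meant, counted from the separate molecules, save where noted. The calculation puts the step at a barrier of 35.8 kcal/mol. The blind guess of 27.0 kcal/mol for the barrier ended up 8.8 kcal/mol too low. The path was traced from a single initial conformer.

Next comes the geometry of the saddle point. The three reacting atoms define an angle N4-C6-Br1 of 180° at the saddle. Charges and Wiberg bond orders stem from GFN2-xTB. The two changing bonds show a bond order of 0.39 for N4-C6 at the saddle and a bond order of 0.56 for C6-Br1.

On the bromine side, the reactant bromomethane has C6-Br1 of length 1.94 Å in the path's first minimum, and the saddle point has C6-Br1 measuring 2.46 Å at the saddle. The guess of 2.50 Å for C6-Br1 ended up 0.04 Å too long. On the nitrogen side, the product cation has N4-C6 at 1.50 Å at the path's product end, and the saddle point has N4-C6 of length 1.94 Å at the transition state. The guess of 2.03 Å for N4-C6 lay 0.09 Å too long. The potential stands in for ωB97M-V in def2-TZVPD.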